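`O(c1c(cc2c([c:8]1)[C@]13CCCC(C)([C@@H]3[C@H](OC1=O)[C@@H]2O)C)C(C)C)C[CH:2]=[CH2:5]`

How close do C5 and C8 stand at the transition state, and what does closing that gap cost? Look at the drawn step: `O(c1c(cc2c([c:8]1)[C@]13CCCC(C)([C@@H]3[C@H](OC1=O)[C@@H]2O)C)C(C)C)C[CH:2]=[CH2:5]>>c12c([C@]34[C@@H]([C@@H]([C@@H]1O)OC4=O)C(C)(CCC3)C)[c:8]1c(OC[CH:2][CH2:5]1)c(C(C)C)c2`

Read left to right, the step is a six-membered ring closure by an aryl radical on an allyl group.

Which bonds change? One bond forms, C5-C8. The C5-C2 double bond of the allyl group becomes single, and in the product the unpaired electron sits on C2. What surrounds these atoms? C5 is a terminal methylene. C2 carries one hydrogen and the methylene bonded to the ether oxygen. That oxygen stands on an aromatic carbon next to C8, and the other neighbour of C8 bears a quaternary carbon of the polycycle. The isopropyl group sits on the next ring carbon beyond the one bearing oxygen.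

So two questions are open: how far apart are C5 and C8 at the saddle point, and what happens to the alkene bond there? Begin with the drawn double bond, which has C5-C2 measuring 1.32 Å at the reactant end. The saddle point has C5-C8 measuring 2.25 Å in the transition structure, alongside a C5-C2 distance of 1.35 Å in the transition structure. The new ring then carries C5-C8 measuring 1.52 Å at the end of the path, beside C5-C2 at 1.49 Å at the product end.

Now for the energies. A neural network potential named OrbMol v2 provided both geometries and energies. Read them this way: values are gas-phase free energy (Grimme's treatment of low modes, 298 K, 1 atm), counted from the path's first minimum. How high is the climb? The closure faces a barrier that comes to 9.5 kcal/mol. And where does the step finish? You find a reaction energy that comes to -25.9 kcal/mol between the minima at either end. The path began from one initial conformer. The potential approximates ωB97M-V with def2-TZVPD.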